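At the reactant end of the path, before any bond has started to change, two separate molecules stand in the drawing: the azomethine ylide `[CH2-]/[N+](C)=C\c1ccc(F)cc1` and the alkyne `C#CBr`. The whole step, with its reacting atoms labelled, is `C/[N+:1]([CH2-:9])=[CH:5]/c1ccc(F)cc1.Br[C:8]#[CH:6]>>C[N:1]1[CH2:9][CH:6]=[C:8](Br)[C@H:5]1c1ccc(F)cc1`. The step drawn here, read from left to right, is a 1,3-dipolar cycloaddition of an azomethine ylide to an alkyne.

What does the ylide carry at its reacting atoms? Its reacting chain runs C9, N1, C5. N1 bears a formal positive charge and a methyl group, and a double bond joins it to C5. C9 is a methylene end with a formal negative charge, and its two hydrogens are its only substituents. C5 holds one hydrogen and a phenyl ring with fluorine at the para position.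

What does the alkyne carry? A triple bond joins C8 and C6. C8 bears the bromine atom, and C6 bears a hydrogen.

Which atoms meet? The drawing joins the two ends of the ylide to the two carbons of the alkyne: C5 to C8, and C9 to C6. The carbon with the aryl ring thus bonds to the carbon with bromine, and the methylene end bonds to the carbon with hydrogen. Two new bonds form: C5-C8 and C9-C6.

What becomes of the bonds already there? C5-N1 drops to a single bond, and C8-C6 drops to a double bond. C9-N1 is drawn as a single bond on both sides of the reaction. The formal charges on N1 and C9 are absent from the product. No atom leaves: every atom of the two reactants stands in the product.

What does the product look like? It is one molecule, `C[N:1]1[CH2:9][CH:6]=[C:8](Br)[C@H:5]1c1ccc(F)cc1`, with a ring running through N1, C9, C6, C8 and C5. N1 keeps its methyl group. C9 is a methylene group between N1 and C6. C6 keeps its hydrogen, C8 keeps its bromine, and the ring's double bond joins these two carbons. C5 stands between C8 and N1, with its hydrogen and its fluorinated phenyl ring, and is drawn with a defined configuration.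

What shape do the reacting atoms take on the way? At the saddle point they form a ring of five atoms.

A bond's progress is the share made of its change in Wiberg bond order from end to end of the path; the energies, electronic, in the gas phase, at B3LYP-D3(BJ)/def2-SVP, count from the complex of the two partners. The step has a barrier of 3.8 kcal/mol and a reaction energy of -83.4 kcal/mol. The saddle point in numbers: C5-C8 2.59 Å (bond order 0.16) and C9-C6 2.53 Å (bond order 0.19).

16%: so far, on the mean, the two forming bonds have come at the saddle point; over 127 steps of the class, computed alike, the median is 21%, and the middle eight tenths run from 15% to 23%: this step lies at the lower edge of that span, within a point of its end. Up to a reaction energy of -67.6 kcal/mol, their median, these steps make up the more downhill half, with saddle points at a median of 19%; the other half at 22%: in this class the bonds have come less far at the saddle points of the more downhill steps; this step is of the more downhill half. Three classes, computed alike and ordered by their median reaction energies, each with that median and, behind it, the median of how far the bonds have come at its saddle points: this step's own class, 127 steps: -67.6 kcal/mol, 21%; 30 steps of the kind a gas-phase four-centre addition of a single alcohol molecule across the carbonyl group of a ketene: -10.6 kcal/mol, 49%; 134 steps of the kind a retro-hetero-Diels-Alder loss of sulfur dioxide from a sultine to a diene: +6.8 kcal/mol, 55%. A next step of this step's class has 6 points to allow for around the class's median: eight of ten or more of its steps keep within that; less far the more downhill that next step is.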